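How high is the barrier for `COC(=O)[CH:9]=[N+:2]=[N-:8].CC(=O)N=[C:7]=[S:3]>>COC(=O)[C@H:9]1[N:2]=[N:8][S:3]/[C:7]1=N/C(C)=O`, and how much does that number depend on the level of theory?

Two bonds have to be made, C9-C7 and N8-S3, and none is drawn as breaking. C9 is the diazo carbon, which carries the ester group and one hydrogen, and N8 is the terminal nitrogen of the diazo group. C7 and S3 are the two atoms of the carbon-sulfur double bond of the isothiocyanate. On the product side, C9-N2 drops to a single bond, and C7-S3 drops to a single bond. The nitrogen with the acetyl group stays on C7 through a double bond. The product holds a ring of five atoms: C9, N2, N8, S3 and C7.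

As drawn, from left to right, this step is a 1,3-dipolar cycloaddition of a diazo compound to an isothiocyanate.

The structures leave three things open. How high is the saddle point? Where does the product side stand against the separated molecules? How far does each number shift when the geometries stay and the level changes?

The saddle point and the minima on both sides were optimised at B3LYP-D3(BJ)/def2-SVP in gas phase, and at the saddle point the reacting atoms form a ring of five atoms. Here the level is B3LYP-D3(BJ)/def2-SVP in the gas phase, energies are told in electronic energy and a barrier is measured from the separated molecules, save where something else is named.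

The climb to the saddle point comes out as a 13.4 kcal/mol barrier above the separated molecules, in electronic energy at B3LYP-D3(BJ)/def2-SVP in the gas phase. For the whole step, the calculation has a reaction energy of -4.1 kcal/mol between the separate, relaxed molecules of the two sides, in electronic energy at B3LYP-D3(BJ)/def2-SVP in the gas phase.

Now the geometries stay as they are, and the energies are taken again, one basis set after another. A first single point yields an 11.7 kcal/mol barrier above the separated molecules, in electronic energy at B3LYP-D3(BJ)/6-31G(d)//B3LYP-D3(BJ)/def2-SVP in the gas phase. The whole step then carries a reaction energy of -8.5 kcal/mol between the separate, relaxed molecules of the two sides, in electronic energy at B3LYP-D3(BJ)/6-31G(d)//B3LYP-D3(BJ)/def2-SVP in the gas phase. In electronic energy in the gas phase, the change from B3LYP-D3(BJ)/def2-SVP to B3LYP-D3(BJ)/6-31G(d)//B3LYP-D3(BJ)/def2-SVP lowers the barrier, counted from the separated molecules, by 1.7 kcal/mol.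

The next basis set brings a 17.5 kcal/mol barrier above the separated molecules, in electronic energy at B3LYP-D3(BJ)/def2-TZVP//B3LYP-D3(BJ)/def2-SVP in the gas phase. For the whole step there is a reaction energy of -2.6 kcal/mol between the separate, relaxed molecules of the two sides, in electronic energy at B3LYP-D3(BJ)/def2-TZVP//B3LYP-D3(BJ)/def2-SVP in the gas phase. In electronic energy in the gas phase, the change from B3LYP-D3(BJ)/def2-SVP to B3LYP-D3(BJ)/def2-TZVP//B3LYP-D3(BJ)/def2-SVP raises the barrier, counted from the separated molecules, by 4.1 kcal/mol.

Two single points remain, each on the same structures. One of them yields a 20.3 kcal/mol barrier above the separated molecules, in electronic energy at B3LYP/6-31G(d)//B3LYP-D3(BJ)/def2-SVP in the gas phase. Its figure for the whole step is a reaction energy of 0.3 kcal/mol between the separate, relaxed molecules of the two sides, in electronic energy at B3LYP/6-31G(d)//B3LYP-D3(BJ)/def2-SVP in the gas phase. In electronic energy in the gas phase, the change from B3LYP-D3(BJ)/def2-SVP to B3LYP/6-31G(d)//B3LYP-D3(BJ)/def2-SVP raises the barrier, counted from the separated molecules, by 6.9 kcal/mol.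

The last single point gives a 17.0 kcal/mol barrier above the separated molecules, in electronic energy at ωB97M-V/def2-TZVP//B3LYP-D3(BJ)/def2-SVP in the gas phase. Beside it stands a reaction energy of -11.4 kcal/mol between the separate, relaxed molecules of the two sides, in electronic energy at ωB97M-V/def2-TZVP//B3LYP-D3(BJ)/def2-SVP in the gas phase. In electronic energy in the gas phase, the change from B3LYP-D3(BJ)/def2-SVP to ωB97M-V/def2-TZVP//B3LYP-D3(BJ)/def2-SVP raises the barrier, counted from the separated molecules, by 3.6 kcal/mol.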